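`CC1=NC[CH2:6][O:9]1>>CC1=NC[C-:6]=[O+:9]1.[H][H]` Of the two hydrogens on the ring methylene group next to oxygen, does either change its charge further than the oxygen or the carbon on the way to the transition state?

The reactant `CC1=NC[CH2:6][O:9]1` is a five-membered ring that holds an oxygen, a methyl-bearing carbon doubly bonded to nitrogen, and two methylene groups. Both hydrogens of one methylene group leave as dihydrogen: C6-H6a breaks, C6-H6b breaks, and H6a-H6b forms. The products are `CC1=NC[C-:6]=[O+:9]1` and `[H][H]`.

For the dihydrogen and the remaining ring, the product end of the path is one complex in which the product molecules lie side by side.

Reactant end of the path, transition state, product end: in that order, the named atoms' IAO charges, at B3LYP-D3(BJ)/def2-SVP, in e: O9 -0.36, -0.28, -0.23; C6 -0.06, -0.04, -0.02; H6a 0.13, -0.06, -0.02; H6b 0.13, 0.15, 0.01.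

H6a is one of the two hydrogens on the methylene carbon bonded to the ring oxygen, and among the named atoms H6a has become more negative by 0.19 e on the way to the transition state, more than any other. Of the whole shift in charge on the named atoms about half lies before the transition state.

Once more in the order reactant end of the path, transition state, product end, the bonds that change have these Wiberg orders (IAO basis, at B3LYP-D3(BJ)/def2-SVP): H6a-H6b 0.00, 0.40, 0.98; C6-H6a 0.95, 0.48, 0.01; C6-H6b 0.95, 0.55, 0.01; C6-O9 0.94, 1.18, 1.44.

Over the bonds that form or break (H6a-H6b, C6-H6a and C6-H6b), and not over those that only change their order, the synchronicity at the transition state comes to 0.94; at 1 all of them would have gone through the same share of their change in bond order. H6a is the atom at which the breaking bond to carbon C6 and the forming bond to H6b meet. Added up over the changing bonds that end at one atom, the Wiberg orders at the reactant end of the path, at the transition state and at the product end come to: H6a (H6a-H6b and C6-H6a): 0.95, 0.88, 0.99, at the transition state neither lowest nor highest by as much as 0.10.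

For the departure of dihydrogen from C6 the calculation gives a barrier of 91.9 kcal/mol in electronic energy above the minimum at the reactant end of the path at ωB97M-V/def2-TZVP//B3LYP-D3(BJ)/def2-SVP in the gas phase.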